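Which bonds are made and broken in `CC(C)C[C:9]1=[CH:3][CH2:2][S:4][CH:8]=[CH:5]1>>CC(C)C/[C:9]([CH:3]=[CH2:2])=[CH:5]/[CH:8]=[S:4]`? S4-C2 breaks. No bond forms between atoms that were apart. That is my starting point, and I commit to it.

Now I read the reactant `CC(C)C[C:9]1=[CH:3][CH2:2][S:4][CH:8]=[CH:5]1`. Its ring has six atoms: S4, C2, C3, C9, C5 and C8, in that order. C2 is the saturated carbon, a methylene group. C3-C9 and C5-C8 are drawn as double bonds. The isobutyl group stands on C9. S4 is joined to C2 and C8.

Then I walk along the ring from the broken end. C2-C3 rises to a double bond. C3-C9 drops to a single bond. C9-C5 rises to a double bond. C5-C8 drops to a single bond. S4-C8 rises to a double bond. No hydrogen moves. The ring is gone, and the isobutyl group stays on C9. C2 ends as a methylene end, and S4 ends as the sulfur of a thiocarbonyl group on C8. The step drawn here, read from left to right, is a six-electron ring opening of a 2H-thiopyran, in which the bond from sulfur to the saturated ring carbon breaks, to an open-chain thiocarbonyl compound with a cis middle double bond.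

The saddle point and the minima on both sides were optimised at B3LYP-D3(BJ)/def2-SVP. Every other level I meet here is a single point on those structures. Three questions stand open. How high is the barrier at the level of the optimisation? How far does each of the other levels shift it? What reaction energy does each level give? Unless something else is named, barriers are counted from the reactant at its lowest located minimum and given in electronic energy, in the gas phase, at B3LYP-D3(BJ)/def2-SVP.

I take the shifts one level at a time, and I write each down before I go on. To begin, going from B3LYP-D3(BJ)/def2-SVP to B3LYP/6-31G(d)//B3LYP-D3(BJ)/def2-SVP, in electronic energy in the gas phase, moves the barrier, counted from the reactant at its lowest located minimum, by 1.0 kcal/mol: the two values count as about the same. Next, going from B3LYP-D3(BJ)/def2-SVP to PBE0-D3(BJ)/def2-SVP//B3LYP-D3(BJ)/def2-SVP, in electronic energy in the gas phase, raises the barrier, counted from the reactant at its lowest located minimum, by 4.3 kcal/mol. Then, going from B3LYP-D3(BJ)/def2-SVP to ωB97M-V/def2-TZVP//B3LYP-D3(BJ)/def2-SVP, in electronic energy in the gas phase, raises the barrier, counted from the reactant at its lowest located minimum, by 7.6 kcal/mol. And to finish the list, going from B3LYP-D3(BJ)/def2-SVP to ωB97X-D/6-311+G(d,p)//B3LYP-D3(BJ)/def2-SVP, in electronic energy in the gas phase, raises the barrier, counted from the reactant at its lowest located minimum, by 5.3 kcal/mol.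

With the shifts noted, I turn to the barriers themselves, in the same order of levels. Keeping the structures of the saddle point and of the minima on both sides as B3LYP-D3(BJ)/def2-SVP gave them, the barrier in electronic energy above the reactant at its lowest located minimum in the gas phase is 24.0 kcal/mol at B3LYP-D3(BJ)/def2-SVP, 23.0 kcal/mol at B3LYP/6-31G(d), 28.3 kcal/mol at PBE0-D3(BJ)/def2-SVP, 31.6 kcal/mol at ωB97M-V/def2-TZVP and 29.3 kcal/mol at ωB97X-D/6-311+G(d,p).

Now the second end of the path, the product `C=C/C(=C\C=S)CC(C)C`. I keep the order of levels once more.

The step carries a 14.0 kcal/mol reaction energy at B3LYP-D3(BJ)/def2-SVP in the gas phase, in electronic energy, between the reactant and the product, each at its lowest located minimum. Next stands a 10.7 kcal/mol reaction energy at B3LYP/6-31G(d)//B3LYP-D3(BJ)/def2-SVP in the gas phase, in electronic energy, between the reactant and the product, each at its lowest located minimum. Then I note a 19.3 kcal/mol reaction energy at PBE0-D3(BJ)/def2-SVP//B3LYP-D3(BJ)/def2-SVP in the gas phase, in electronic energy, between the reactant and the product, each at its lowest located minimum. Then comes a 19.3 kcal/mol reaction energy at ωB97M-V/def2-TZVP//B3LYP-D3(BJ)/def2-SVP in the gas phase, in electronic energy, between the reactant and the product, each at its lowest located minimum. My list closes with a 16.4 kcal/mol reaction energy at ωB97X-D/6-311+G(d,p)//B3LYP-D3(BJ)/def2-SVP in the gas phase, in electronic energy, between the reactant and the product, each at its lowest located minimum.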